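`C1CCC(/[CH:2]=[S+:3]/[O-:1])C1.FC(F)(F)[C:5]#[C:7]C(F)(F)F`

The bonds to be made and the bonds whose order changes are fixed by the labels on C2, S3, O1, C5 and C7 in the drawn reaction, `C1CCC(/[CH:2]=[S+:3]/[O-:1])C1.FC(F)(F)[C:5]#[C:7]C(F)(F)F>>FC(F)(F)[C:5]1=[C:7](C(F)(F)F)[O:1][S:3][C@H:2]1C1CCCC1`. The step drawn here, read from left to right, is a 1,3-dipolar cycloaddition of a sulfine (a thiocarbonyl oxide) to an alkyne.

Two bonds form: C2-C5 and O1-C7. Neither is present in the starting molecules, and each joins an atom of the sulfine to an atom of the alkyne. No bond is drawn as breaking outright. C2-S3 drops to a single bond, and the triple bond C5-C7 is drawn as a double bond on the product side. A single line joins O1 and S3 on both sides of the arrow.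

The sulfine `[O-:1]/[S+:3]=[CH:2]/C1CCCC1` has S3 between C2 and O1. S3 carries a formal positive charge and O1 a formal negative charge. C2 is doubly bonded to S3 and bears one hydrogen and a cyclopentyl group, whose ring of five carbons stands outside the list of bond changes. The two ends that take up new bonds are therefore a carbon, C2, and an oxygen, O1. The alkyne `FC(F)(F)[C:5]#[C:7]C(F)(F)F` has C5 and C7 joined by the triple bond, and each of them bears a trifluoromethyl group. With the same group on both ends, the alkyne is symmetric as drawn, and the labels C5 and C7 tell its two carbons apart by the partner each meets: C5 meets C2, and C7 meets O1.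

In the product `FC(F)(F)[C:7]1=[C:5](C(F)(F)F)[C@H:2](C2CCCC2)[S:3][O:1]1` a new ring runs through O1, S3, C2, C5 and C7, and neither S3 nor O1 bears a formal charge. C2 keeps its hydrogen and its cyclopentyl group and is drawn with a defined configuration, and the ring double bond between C5 and C7 carries the two trifluoromethyl groups.

Both barriers count from the separated molecules, at B3LYP-D3(BJ)/def2-SVP in the gas phase, with geometries and harmonic frequencies of that level; in this class two molecules meet at the saddle point. Zero-point energy is what a molecule's vibrations keep at absolute zero; a barrier takes in its change from starting point to saddle point. This reaction's barrier: 2.2 kcal/mol in electronic energy, 3.1 kcal/mol with zero-point energy; the correction is +0.9 kcal/mol. 615 reactions counted for the class: a median correction of +1.0 kcal/mol, four in five between +0.7 kcal/mol and +1.3 kcal/mol. A margin of 0.3 kcal/mol around the electronic barrier plus 1.0 kcal/mol took in at least four in five of these reactions: keep it for a further reaction. Here: 3.2 kcal/mol by the sum, 3.1 kcal/mol by the calculation: 0.1 kcal/mol apart, inside the margin. The def2-SVP basis is too small for the bonds of oxidised sulfur. With the geometries unchanged, a better level, ωB97M-V/def2-TZVP, gives this step an electronic barrier of 13.0 kcal/mol.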